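The forecaster saw the structures, the bonds that change, the level and the medium; it saw no number of the calculation. What can anyone read from the drawing alone?

The step drawn here, read from left to right, is a Diels-Alder reaction.

Here partner A is `[CH2:1]=[CH:5][C:9](=[CH2:4])C(F)(F)F`, which bears C1, C4, C5 and C9, and partner B is `[CH2:7]=[C:8](Br)C(=O)OC`, which bears C7 and C8. C1 and C4 are the methylene ends of the chain C1-C5-C9-C4, and the trifluoromethyl group stands on C9. C7 is a methylene end as well, and C8 bears the bromine and the ester group. Two bonds must form, C1-C8 and C4-C7, while C1-C5, C9-C4 and C8-C7 go from double to single bonds, and the drawn product has a six-membered ring with a double bond at C5-C9.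

From there the forecast began. The forecaster reasoned that the trifluoromethyl group would pull electron density out of partner A. It reasoned that the bromine and the ester group would leave partner B electron poor as well. Donor-acceptor stabilization at the transition state should then be weak, and the barrier should be correspondingly raised. The forecaster argued that C8 would be hard to approach because it would become a quaternary carbon. It reasoned that the acceptor groups would polarize the alkene, so that the unsubstituted C7 would bond first. C4-C7 should thus be the shorter of the two at the transition state, and C1-C8 should lag. The forecaster concluded from the mean of the two distances that the transition state would be central.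

Each of these claims needs testing, and any energy needs its terms fixed beforehand: barriers are counted from the separated molecules; unless something else is named they are given in electronic energy with zero-point energy, in the gas phase, at M06-2X/def2-TZVP//B3LYP-D3(BJ)/def2-SVP. What does it cost to deform the two partners, and what comes back once they interact? The 17.9 kcal/mol of electronic energy to distort partner A, the 9.9 kcal/mol of electronic energy to distort partner B and the electronic interaction energy of -19.0 kcal/mol between them add up to the barrier of 8.8 kcal/mol in electronic energy above the separated molecules at B3LYP-D3(BJ)/def2-SVP in the gas phase. That sum rests on one method, so how much does the height depend on the choice? With the saddle point and the minima on both sides kept as optimised at B3LYP-D3(BJ)/def2-SVP, the barrier in electronic energy with zero-point energy above the separated molecules in the gas phase comes to 10.1 kcal/mol at B3LYP-D3(BJ)/def2-SVP, 8.5 kcal/mol at PBE0-D3(BJ)/def2-SVP, 11.4 kcal/mol at PBE0-D3(BJ)/def2-TZVP, 18.2 kcal/mol at ωB97X-D/def2-TZVP and 17.1 kcal/mol at M06-2X/def2-TZVP. The blind forecast of 22.0 kcal/mol for the barrier in electronic energy with zero-point energy above the separated molecules at M06-2X/def2-TZVP//B3LYP-D3(BJ)/def2-SVP in the gas phase came out 4.9 kcal/mol too high.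

And where does the step end? Between its two sides the calculation has a -45.7 kcal/mol reaction energy in electronic energy with zero-point energy between the separate, relaxed molecules of the two sides at M06-2X/def2-TZVP//B3LYP-D3(BJ)/def2-SVP in the gas phase. Does the path pause anywhere on the way? The path runs in one stage.

Next comes the geometry: how close have the reacting carbons come at the saddle point? The optimised structure has C1-C8 at 2.56 Å at the transition state. The forecast of 2.62 Å for C1-C8 came out 0.06 Å too long, which counts as a hit. For the second new bond, the saddle point has C4-C7 at 2.05 Å. The forecast of 2.09 Å for C4-C7 came out 0.04 Å too long, which counts as a hit. The yardstick for both is the finished ring, with C1-C8 at 1.53 Å at the product end of the path and C4-C7 at 1.53 Å.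

A distance is only a proxy, though. What has to be known is how much bond exists at the saddle point, and that needs a defined measure: by bond order is meant the Wiberg bond order in the IAO basis, by charge the IAO charge, at B3LYP-D3(BJ)/def2-SVP. For the new bonds, the bond order of C1-C8 at the transition state, 0.22, is smaller than that of C4-C7, 0.46. The chain of partner A carries a C1-C5 bond order of 1.60 at the transition state, a C9-C4 bond order of 1.42 and a C5-C9 bond order of 1.31. Partner B has a C8-C7 bond order of 1.46.

How far along the path does that place the saddle point? C1-C8 has covered 22% of the way to its product bond order, and C4-C7 has covered 46% of the way to its product bond order. On average the two forming bonds stand at 34% of their change in bond order. The blind forecast that the transition state would be central does not hold: the transition state is early.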